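Reading `CC/[CH:6]=[N+:8](/C)[O-:3].O=C1OC[CH:9]=[CH:7]1>>CC[C@@H:6]1[N:8](C)[O:3][C@H:7]2C(=O)OC[C@@H:9]12`, a synthetic chemist sees two bonds to make, C6-C9 and O3-C7. Nothing on the drawing breaks outright. C6-N8 drops to a single bond, and C9-C7 drops to a single bond. C6 carries the ethyl group and N8 the methyl group, while C7 stands next to the ring carbonyl of the five-membered lactone and C9 next to its methylene end. Once C6, N8, O3, C7 and C9 are joined up, a new ring of five atoms shares the edge C7-C9 with the old one. The step drawn here, read from left to right, is a 1,3-dipolar cycloaddition of a nitrone to an alkene. The saddle point studied here is the endo one.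

So how high is the climb from the two molecules, and which of the several numbers for one saddle point belongs in a synthetic chemist's notebook? Here the level is ωB97M-V/def2-TZVP//B3LYP-D3(BJ)/def2-SVP in the gas phase, energies are told in electronic energy and a barrier is measured from the separated molecules, save where something else is named. On that basis the calculation gives a 14.7 kcal/mol barrier at ωB97M-V/def2-TZVP//B3LYP-D3(BJ)/def2-SVP in the gas phase, in electronic energy, above the separated molecules. That bare figure is the starting rung of a ladder of numbers. The next rung carries a 16.1 kcal/mol barrier at ωB97M-V/def2-TZVP//B3LYP-D3(BJ)/def2-SVP in the gas phase, in electronic energy with zero-point energy, above the separated molecules. The enthalpy rung holds a 15.5 kcal/mol barrier at ωB97M-V/def2-TZVP//B3LYP-D3(BJ)/def2-SVP in the gas phase, in enthalpy, above the separated molecules.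

The figure that governs the rate of the step is the gap between the saddle point and the starting molecules with heat and motion at a given temperature counted in. On that rung the calculation places a 29.2 kcal/mol barrier at ωB97M-V/def2-TZVP//B3LYP-D3(BJ)/def2-SVP in the gas phase, in free energy (harmonic, 1 atm), above the separated molecules. Swapping the treatment of the low modes gives a 29.6 kcal/mol barrier at ωB97M-V/def2-TZVP//B3LYP-D3(BJ)/def2-SVP in the gas phase, in free energy (low modes after Grimme, 1 atm), above the separated molecules. A change of standard state brings a 27.3 kcal/mol barrier at ωB97M-V/def2-TZVP//B3LYP-D3(BJ)/def2-SVP in the gas phase, in free energy (harmonic, 1 M), above the separated molecules. With both changes in place, the figure is a 27.7 kcal/mol barrier at ωB97M-V/def2-TZVP//B3LYP-D3(BJ)/def2-SVP in the gas phase, in free energy (low modes after Grimme, 1 M), above the separated molecules.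

Now the method. Level after level on the same structures (the saddle point and the minima on both sides, from B3LYP-D3(BJ)/def2-SVP), the barrier in electronic energy above the separated molecules in the gas phase reads 7.8 kcal/mol at B3LYP-D3(BJ)/def2-SVP, 9.8 kcal/mol at M06-2X/6-31G(d), 6.2 kcal/mol at PBE0-D3(BJ)/def2-SVP, 16.1 kcal/mol at ωB97X-D/def2-TZVP and 14.7 kcal/mol at ωB97M-V/def2-TZVP. Each gap to the method that made the geometry can be read singly. Gap by gap, with B3LYP-D3(BJ)/def2-SVP as the reference, M06-2X/6-31G(d)//B3LYP-D3(BJ)/def2-SVP gives a barrier, counted from the separated molecules, that is 2.0 kcal/mol higher, in electronic energy in the gas phase. Next in line, with B3LYP-D3(BJ)/def2-SVP as the reference, PBE0-D3(BJ)/def2-SVP//B3LYP-D3(BJ)/def2-SVP gives a barrier, counted from the separated molecules, that is 1.6 kcal/mol lower, in electronic energy in the gas phase. Last of the three, with B3LYP-D3(BJ)/def2-SVP as the reference, ωB97X-D/def2-TZVP//B3LYP-D3(BJ)/def2-SVP gives a barrier, counted from the separated molecules, that is 8.3 kcal/mol higher, in electronic energy in the gas phase.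

The solvent comes at the end of the settings. At B3LYP-D3(BJ)/def2-SVP, in electronic energy, a conductor-like polarizable continuum model of toluene in place of the gas phase raises the barrier, counted from the separated molecules, by 1.2 kcal/mol. Next, at B3LYP-D3(BJ)/def2-SVP, in electronic energy, the SMD (solvation model based on density) continuum model of toluene in place of the gas phase raises the barrier, counted from the separated molecules, by 1.9 kcal/mol. Swapping the solvent, at B3LYP-D3(BJ)/def2-SVP, in electronic energy, a conductor-like polarizable continuum model of acetonitrile in place of the gas phase raises the barrier, counted from the separated molecules, by 2.1 kcal/mol. Last of the four, at B3LYP-D3(BJ)/def2-SVP, in electronic energy, the SMD (solvation model based on density) continuum model of acetonitrile in place of the gas phase raises the barrier, counted from the separated molecules, by 1.8 kcal/mol.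

The ring closure shows a -15.8 kcal/mol reaction energy at B3LYP-D3(BJ)/def2-SVP in the gas phase, in electronic energy, between the minima at the two ends of the path. The step also carries a -21.7 kcal/mol reaction energy at ωB97M-V/def2-TZVP//B3LYP-D3(BJ)/def2-SVP in the gas phase, in electronic energy, between the minima at the two ends of the path.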